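The ylide `CC/[CH:7]=[N+:2](/C)[CH2-:1]` has two carbon ends on either side of N2. C7 carries an ethyl group and one hydrogen, C1 is a bare methylene end, and N2 carries a methyl group and the formal positive charge, with the formal negative charge drawn on C1. The partner `Br[C:4]#[CH:5]` is a terminal alkyne with bromine on C4 and hydrogen on C5. Each end of the ylide must bond to one alkyne carbon, so the two partners can meet in two senses, and each sense closes a five-membered ring of C7, N2, C1, C4 and C5. One sense is drawn as `CC/[CH:7]=[N+:2](/C)[CH2-:1].Br[C:4]#[CH:5]>>CC[C@H:7]1[N:2](C)[CH2:1][C:4](Br)=[CH:5]1`. On this substituted carbon at unsubstituted carbon path, C7-C5 forms and C1-C4 forms, and the product `CC[C@@H:7]1[CH:5]=[C:4](Br)[CH2:1][N:2]1C` has bromine on the ring carbon C4 next to the methylene C1, while the ethyl-bearing C7 is joined to C5 with its hydrogen. The other sense is drawn as `CC/[CH:7]=[N+:2](/C)[CH2-:1].Br[C:4]#[CH:5]>>CC[C@@H:7]1[N:2](C)[CH2:1][CH:5]=[C:4]1Br`. On this substituted carbon at substituted carbon path, C7-C4 forms and C1-C5 forms, and the product `CC[C@H:7]1[C:4](Br)=[CH:5][CH2:1][N:2]1C` has bromine on C4 directly beside the ethyl-bearing C7, with the methylene C1 joined to C5. In both senses C7-N2 drops to a single bond and C4-C5, a triple bond as drawn, ends as the double bond of the ring.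

The forecaster reasoned that the ylide would be the electron-rich partner and that the ethyl group on C7 would push electron density toward the other terminus, leaving C1 as the more nucleophilic end. The forecaster thought that bromine would stabilise negative charge on C4, so an incoming nucleophile should prefer to bond to C5. The forecaster judged that C1 with C5 and C7 with C4 would be the electronically matched pairing. The forecaster argued that ethyl meeting bromine at C7-C4 would carry a penalty, and that the electronic preference would outweigh it. The forecaster expected that this preference would win, giving the substituted carbon at substituted carbon path the lower barrier. Energies are given in electronic energy at ωB97M-V/def2-TZVP//B3LYP-D3(BJ)/def2-SVP in the gas phase and a barrier is counted from the separated molecules, unless something else is named. As to the two barriers, the blind forecast that the substituted carbon at substituted carbon path would have the lower barrier does not hold: the barrier in electronic energy above the separated molecules at ωB97M-V/def2-TZVP//B3LYP-D3(BJ)/def2-SVP in the gas phase on the substituted carbon at unsubstituted carbon path, 0.3 kcal/mol, and that on the substituted carbon at substituted carbon path, -0.1 kcal/mol, are about the same. Placed side by side, the barrier in electronic energy above the separated molecules at ωB97M-V/def2-TZVP//B3LYP-D3(BJ)/def2-SVP in the gas phase of the substituted carbon at substituted carbon path and that of the substituted carbon at unsubstituted carbon path lie 0.4 kcal/mol apart, which counts as about the same. The substituted carbon at substituted carbon path and the substituted carbon at unsubstituted carbon path lie too close to name a winner.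

What do the transition states look like? At each transition state the reacting atoms form a ring of five atoms. Turning to the forming bonds, C7-C5 at the transition state of the substituted carbon at unsubstituted carbon path, 2.71 Å, is longer than C1-C4, 2.61 Å. The other sense of approach has its own pair of distances: C7-C4 at the transition state of the substituted carbon at substituted carbon path, 2.57 Å, is shorter than C1-C5, 2.75 Å. The bond orders are of Wiberg's kind, in the IAO basis, at B3LYP-D3(BJ)/def2-SVP. On that scale, at the transition state of the substituted carbon at unsubstituted carbon path, C1-C4 and C7-C5 are about equally far along, and at the transition state of the substituted carbon at substituted carbon path, C7-C4 and C1-C5 are about equally far along. As to the position along the path, the transition state is early in both paths. The two paths are about the same in the mean share of their change in bond order that the two forming bonds have made and the synchronicity, all at the transition state. Moving from the saddle points to the two ring products, the reaction energy in electronic energy between the separate, relaxed molecules of the two sides at ωB97M-V/def2-TZVP//B3LYP-D3(BJ)/def2-SVP in the gas phase on the substituted carbon at unsubstituted carbon path, -93.5 kcal/mol, and that on the substituted carbon at substituted carbon path, -94.3 kcal/mol, are about the same. A second reading of the two barriers comes from the method that supplied the geometries: the barrier in electronic energy above the separated molecules at B3LYP-D3(BJ)/def2-SVP in the gas phase on the substituted carbon at unsubstituted carbon path, -2.5 kcal/mol, and that on the substituted carbon at substituted carbon path, -3.0 kcal/mol, are about the same.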